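How high is the barrier for this step? Start from the drawing of a ketone and a ruthenium complex. `c1ccc(CCCCC[C:3](c2nc3ccccc3[nH]2)=[O:6])cc1.[RuH2:5]<-1<-2(<-[NH:1](CC[P]1(C(C)C)C(C)C)CC[P]2(C(C)C)C(C)C)<-[C-]#[O+]>>c1ccc(CCCCC[C@@H:3](c2nc3ccccc3[nH]2)[O-:6])cc1.[RuH+:5]<-1<-2(<-[NH:1](CC[P]2(C(C)C)C(C)C)CC[P]1(C(C)C)C(C)C)<-[C-]#[O+]`. The step is the shift of a hydride from a pincer complex of ruthenium to a carbonyl group, as far as the ion pair. By the drawing, C3-H5 forms, and Ru5-H5 breaks. The origin of energies and structures is the neural network potential OrbMol v2. In the drawing an arrow marks a bond for which the ligand gives both electrons. The ligands on Ru5 at the start include carbon monoxide and an amine pincer with two diisopropylphosphino arms. Besides H5, Ru5 holds a second hydrogen, and N1 carries H1. On the other partner, C3 bears O6, a fused ring system with nitrogen in it, and a chain ending in a phenyl ring. At the start the two molecules make up one complex.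

The forecaster was given the drawing, the kind of step, the method and a note on the starting form, and no number. The forecaster judged that the hydrides opposite each other on Ru5 pushed strongly on one another, leaving the bond to H5 long and weak and H5 very hydridic. It reasoned that H1 stayed on N1 and donated a hydrogen bond to O6, making this an outer-sphere delivery in which that contact held the growing negative charge. It judged the ketone activated by the electron-poor ring beside C3, and it expected the proton of that ring to reach O6 as a second hydrogen bond, with the chain only a spectator. It reasoned that charge separation in the gas phase normally cost a lot, but that the ions stayed in close contact, with the alkoxide clamped and the cationic metal supported by its remaining hydride and its phosphines. It therefore expected a mildly uphill step with a modest barrier. It also reasoned that the saddle point came somewhat late, yet that the weak bond from Ru5 to H5 need not stretch far and that C3-H5 stayed long.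

Now to the calculation, taking the moving hydrogen first. C3-H5 is 1.63 Å in the transition state, and at the saddle point Ru5-H5 measures 1.80 Å. The guess for C3-H5 in the transition structure, 1.60 Å, was 0.03 Å too short, and the guess of 1.84 Å for Ru5-H5 at the saddle point ended up 0.04 Å too long. Next come the carbonyl group and the amine proton. At the transition state O6-C3 measures 1.26 Å. O6···H1 is 2.04 Å at the saddle point, and N1-H1 stands at 1.02 Å in the transition state. The angle Ru5-H5-C3 measures 147° at the saddle point, and the angle N1-H1-O6 is 149° at the saddle point. The drawing leaves it out, but at the end H5 is still held by Ru5 as well. At the end H1 is still on N1 and holds O6, and the two ions lie together as a pair. No bond lengths are given for the start and the end, as too few were checked.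

Energies come last. OrbMol v2 approximates ωB97M-V/def2-TZVPD, and a small network taught at this level on like steps corrected its electronic energies. Electronic energies include no zero-point energy, and a hydrogen moves in this step. Values are gas-phase electronic energy, counted from the starting form. The answer to the question is a climb of 10.8 kcal/mol to the saddle point. The barrier starts from a single arrangement and conformer of the partners, and a lower one is not ruled out. On the barrier the forecaster gave 9.0 kcal/mol, which is 1.8 kcal/mol too low. Counted from the start, the final form is 4.9 kcal/mol higher. For end minus start the guess was 3.0 kcal/mol, 1.9 kcal/mol too low. The earlier and later steps of the cycle were left out.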